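One ketene, `CCC=[C:4]=[O:8]`, has an ethyl group and a hydrogen on the carbon next to C4, and C4 is double-bonded to O8 on its other side. The other ketene, `CC[C:6](C)=[C:2]=O`, has a methyl group and an ethyl group on C6, with a double bond from C6 to C2, and C2 is double-bonded to an unlabelled oxygen. Each ketene is a chain of three atoms joined by two double bonds, and the alkyl groups sit at one end of that chain. The whole step as drawn is `CCC=[C:4]=[O:8].CC[C:6](C)=[C:2]=O>>CC/C=[C:4]1\[O:8][C:2](=O)[C@@:6]1(C)CC`. As drawn, from left to right, this step is a [2+2] cycloaddition of two ketenes to a 4-alkylidene beta-lactone (the diketene type).

Two bonds form, and each one joins the two ketenes. C6-C4 forms between the carbon that bears the methyl and ethyl groups and the central carbon of the other ketene. C2-O8 forms between the central carbon of the ketene that bears C6 and the oxygen of its partner. Within the two ketenes, C6-C2 drops to a single bond, and C4-O8 drops to a single bond.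

New in the product is a four-membered ring made of C4, O8, C2 and C6. C2 now carries its unlabelled oxygen as a ring carbonyl group. C4 bears a double bond outside the ring, to the carbon with the ethyl group and the hydrogen. C6 now has four different groups on it: methyl, ethyl, C2 and C4, and it is drawn as a stereocentre.

Gas phase, electronic energies, barriers from the separated molecules; the geometries come from B3LYP-D3(BJ)/def2-SVP. At M06-2X/def2-TZVP this step's barrier is 17.6 kcal/mol, at ωB97M-V/def2-TZVP 16.4 kcal/mol: a move by -1.2 kcal/mol. In its class, 266 steps computed alike, the same change comes to -0.9 kcal/mol in the median and to between -1.8 kcal/mol and -0.3 kcal/mol in eight of ten: this step lies inside that span. What to allow for on a next step of this class computed alike: 0.9 kcal/mol around the barrier at M06-2X/def2-TZVP with the class's median added, as in eight of ten or more of these steps. For this step the sum is 16.7 kcal/mol and the barrier at ωB97M-V/def2-TZVP 16.4 kcal/mol: 0.3 kcal/mol apart, within the allowance.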